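`CC(=O)[C:9](=O)[C:2](=[O:8])[NH:4]N`

Question: what does it do to the barrier, and to the saddle point, when the acetyl group on C9 is replaced by an isopropenyl group in this loss of carbon monoxide from an acyl hydrazide?

Begin with the drawn structures. The acetyl reactant is `CC(=O)[C:9](=O)[C:2](=[O:8])[NH:4]N`, and the isopropenyl reactant is `C=C(C)[C:9](=O)[C:2](=[O:8])[NH:4]N`. In both, C9 is a ketone carbon bonded to C2, and C2 is a carbonyl carbon that bears O8 and the hydrazide nitrogen N4. The product side holds carbon monoxide, `[O+:8]#[C-:2]`, made of C2 and O8, and a hydrazide in which N4 sits on C9. Between the two sides N4-C9 forms. C2-C9 breaks. N4-C2 breaks. The three reacting atoms N4, C2 and C9 make a ring of three atoms at the saddle point. The varied group stands directly on C9, an atom that gains one bond and gives up another. In the one member it is a third carbonyl group, in the other a carbon-carbon double bond with a methyl group.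

From the structures alone, the forecaster reasoned that the barrier would depend on how readily C9 accepts the incoming nitrogen and on how destabilised the reactant is. The forecaster argued that an acyl neighbour should make C9 strongly electrophilic, and that three adjacent carbonyl dipoles should raise the reactant. For the isopropenyl group the forecaster expected conjugation with the ketone to stabilise the reactant and to dampen the electrophilicity of C9, and it reasoned that this conjugation would be partly given up at the saddle point. The forecaster therefore expected the acetyl member to have the lower barrier, by a moderate margin.

For the energies, what follows is electronic energy at B3LYP-D3/TZVP in the gas phase wherever nothing else is named, with each barrier counted from the reactant as the data set optimised it on its own. The energies are the RGD1 data set's own, at B3LYP-D3/TZVP; the set assigned each saddle point to its reaction with a trained classifier and reports no path followed from any of them at a DFT level; bond orders and charges are ours, at B3LYP-D3(BJ)/def2-SVP on the data set's geometries. The calculation gives the effect of the change directly: the barrier in electronic energy at B3LYP-D3/TZVP in the gas phase (above the reactant as the data set optimised it on its own) of the acetyl member lies 9.4 kcal/mol below that of the isopropenyl member. On which member lies below: the blind forecast that the acetyl member would have the lower barrier holds: the barrier in electronic energy at B3LYP-D3/TZVP in the gas phase (above the reactant as the data set optimised it on its own) for the acetyl member, 54.6 kcal/mol, is lower than that for the isopropenyl member, 64.0 kcal/mol. On the size of the gap: the blind forecast of 3.0 kcal/mol for the gap by which the acetyl member would lie below the other, both barriers taken in electronic energy at B3LYP-D3/TZVP in the gas phase (above the reactant as the data set optimised it on its own), came out 6.4 kcal/mol too small.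

Now the two saddle points, for which by bond order is meant the Wiberg bond order in the IAO basis, by charge the IAO charge, at B3LYP-D3(BJ)/def2-SVP on the data set's geometries. The group stands on C9. The bond to ask about at once is the new one to that atom: N4-C9 at the transition state of the isopropenyl member, 1.72 Å, is longer than that bond at the transition state of the acetyl member, 1.63 Å. Next comes the bond that N4 gives up: N4-C2 at the transition state of the acetyl member, 1.80 Å, is shorter than that bond at the transition state of the isopropenyl member, 1.85 Å. For the third side of the ring and for the departing carbon, the two members are about the same in the C2-C9 distance and the charge on C2, all at the transition state. Within the acetyl member, at the transition state of the acetyl member, C2-C9 is less advanced than N4-C9, and at the transition state of the acetyl member, N4-C2 is further along than C2-C9. Within the isopropenyl member, at the transition state of the isopropenyl member, C2-C9 is less advanced than N4-C9, and N4-C2 is further along than C2-C9 at the transition state of the isopropenyl member. On the position of the saddle point between the two sides, the transition state is central in both members. For the product side the calculation finds that the reaction energy in electronic energy at B3LYP-D3/TZVP in the gas phase (between the molecules of the two sides, each as the data set optimised it on its own) for the acetyl member, -1.7 kcal/mol, is lower than that for the isopropenyl member, 6.2 kcal/mol. On the substituted carbon itself, the charge on C9 at the transition state of the acetyl member, 0.30 e, is more negative than that at the transition state of the isopropenyl member, 0.34 e. On the migrating nitrogen, the charge on N4 at the transition state of the acetyl member, -0.24 e, is more positive than that at the transition state of the isopropenyl member, -0.29 e. Which charge on N4 goes with the lower barrier here?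

In this pair the lower barrier in electronic energy at B3LYP-D3/TZVP in the gas phase goes with the less negative charge on N4 at the transition state.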